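`CCC(=O)c1cc[n:4][c:8]([N:6]=[N+:1]=[N-:2])c1`

Which bonds among N4, C8, N6, N1 and N2 have to be made, and which broken, in `CCC(=O)c1cc[n:4][c:8]([N:6]=[N+:1]=[N-:2])c1>>CCC(=O)c1cc[n:4]2[c:8](c1)[n:6][n:1][n:2]2`?

The step drawn here, read from left to right, is an azide-tetrazole ring closure.

One bond forms: N4-N2. Nothing on the drawing breaks outright. C8-N6, a single bond in the reactant, gains double-bond character, and N6-N1, drawn double in the reactant, drops to a single bond in the product's Kekulé form. N1-N2, drawn double in the reactant, is the terminal link of the azide group.

What carries these atoms in the reactant? The molecule is a pyridine with two substituents. N4 is the ring nitrogen, with two ring neighbours and no substituent. C8 is one of those neighbours, and it bears the azide group through N6.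

How is the azide group drawn? Its atoms run N6, N1, N2 in a line of connection. N1 carries a formal positive charge, N2 a formal negative charge, and N6 none. N2 is the end atom, bonded to N1 alone.

Where do the two reacting ends stand? Counted from N4, the atoms run C8, N6, N1, N2, so the new bond joins the two ends of a chain.

What else sits on the pyridine ring? The ring carbon opposite N4 bears a propanoyl group, and one unsubstituted ring carbon stands between that carbon and C8. None of the atoms of the propanoyl group carries a label.

What is new in the product? It has a five-membered ring of four nitrogens and one carbon, fused to the six-membered ring. The two rings share N4 and C8. N4 now has three ring bonds, and N2 has two neighbours, N1 and N4. The drawing carries no formal charges, and the propanoyl group stands on its ring carbon as before.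

Both barriers are electronic energies in the gas phase, counted from the reactant at its lowest located minimum, on geometries from B3LYP-D3(BJ)/def2-SVP. From B3LYP-D3(BJ)/def2-SVP to B3LYP-D3(BJ)/def2-TZVP this step's barrier goes from 20.6 kcal/mol to 20.5 kcal/mol: by -0.1 kcal/mol. Among the 355 steps of its class computed alike the median move is -0.1 kcal/mol; between -0.5 kcal/mol and +0.7 kcal/mol lie eight of ten: this step lies inside that span. A small median move, -0.1 kcal/mol: on a next step of this class computed alike allow for 0.8 kcal/mol around the barrier at B3LYP-D3(BJ)/def2-SVP with the median added: so near the sum came to the barrier at B3LYP-D3(BJ)/def2-TZVP in eight of ten or more of these steps. For this step too the sum came within the allowance: 20.5 kcal/mol, 0.0 kcal/mol from its barrier at B3LYP-D3(BJ)/def2-TZVP.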